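I take the drawing as it stands: `c1(ccc[n:1]n1)N1CCN(Cc2nc3c(cccc3)[nH]2)CC1.[CH3:3][Br:5]>>c1(N2CCN(CC2)Cc2[nH]c3c(n2)cccc3)ccc[n+:1](n1)[CH3:3].[Br-:5]`. N1 sits in a six-membered ring of four carbons and two nitrogens. One neighbour of N1 is the second ring nitrogen. The other neighbour is a ring carbon with one hydrogen. C3 carries three hydrogens and Br5. In the product N1 bears that methyl group and a formal positive charge, and Br5 stands alone as bromide with a formal negative charge. So N1-C3 forms and C3-Br5 breaks.

What happens here is an SN2 attack on an alkyl halide by the ring nitrogen of a pyridine-type ring.

Now I ask what I want to know. How high is the barrier of this step? Does that number change with the kind of energy? Does it change with the zero? I fix the convention here: the scale is gas-phase electronic energy, from the separate molecules, if nothing else is said. Both energies and geometries are those of OrbMol v2 (a neural network potential).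

The computation gives a 25.7 kcal/mol barrier in electronic energy above the isolated molecules. That is my reference number. The path was traced from a single starting conformer.

I turn to the next kind of energy. In the treatment of low modes after Grimme, each vibration's entropy lies between that of a harmonic oscillator and that of a free rotor, the softer vibrations lying closer to the rotor, while zero-point energy and enthalpy stay harmonic. The same saddle point now stands at a 37.4 kcal/mol barrier in free energy (298 K, 1 atm, low modes after Grimme) above the separate molecules. In free energy, the barrier from the separated molecules lies 11.7 kcal/mol higher than in electronic energy.

Now the zero. Does the number move once the two partners sit together as a pair? For that pair the saddle point has a 31.3 kcal/mol barrier in electronic energy above the two partners' complex. From the two partners' complex the electronic barrier is 5.6 kcal/mol higher than from the separated molecules. One number remains for me to place, and for the same pair I note a 32.6 kcal/mol barrier in free energy above the partners' complex. The potential stands in for ωB97M-V in def2-TZVPD.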